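I have this step in front of me: `CC(=O)[c:2]1nc[cH:5][n:6][n:3]1.CCOC(=O)C[C:9]#[CH:1]>>CCOC(=O)C[c:9]1[cH:5]cn[c:2](C(C)=O)[cH:1]1.[N:6]#[N:3]`.

Two bonds have to form, C2-C1 and C5-C9. Two have to break, C2-N3 and N6-C5. I read the atoms off the drawing. The six-membered ring of the left molecule carries the acetyl group on C2. C2 is bonded to N3, N3 to N6, and N6 to C5. The alkyne has C1 at its end with the hydrogen, and C9 at the end that holds the methylene and the ester group. So C1 joins C2, and C9 joins C5. That closes a new six-membered ring: C2, C1, C9, C5, and the carbon and nitrogen that lay between C5 and C2 all along. N3 and N6 stay bonded to each other and leave as dinitrogen.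

As drawn, from left to right, this step is a Diels-Alder reaction of a triazine or pyridazine with an alkyne in which dinitrogen leaves in the same kinetic step. From the saddle point the path followed at this level leads down to the aromatic ring and dinitrogen and passes the bicyclic adduct's geometry without stopping at a minimum.

Now I turn to the energies. The saddle point and the minima on both sides were optimised at B3LYP-D3(BJ)/def2-SVP, in the gas phase. Two further levels are single points on those geometries: B3LYP-D3(BJ)/def2-TZVP and PBE0-D3(BJ)/def2-SVP. How high is the barrier at the geometry's own level? What do the two single points give for this saddle point? And how far does each lie from the geometry's own level?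

Unless something else is named, barriers are counted from the separated molecules and given in electronic energy, in the gas phase, at B3LYP-D3(BJ)/def2-SVP.

I start at the geometry's own level, where the calculation gives a barrier of 14.7 kcal/mol in electronic energy above the separated molecules at B3LYP-D3(BJ)/def2-SVP in the gas phase. Next I keep this functional and change the basis set. That single point yields a barrier of 19.2 kcal/mol in electronic energy above the separated molecules at B3LYP-D3(BJ)/def2-TZVP//B3LYP-D3(BJ)/def2-SVP in the gas phase. Then I change the functional and keep the basis set of the geometry. That single point comes to a barrier of 11.9 kcal/mol in electronic energy above the separated molecules at PBE0-D3(BJ)/def2-SVP//B3LYP-D3(BJ)/def2-SVP in the gas phase.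

Now the two ends of the step, the reactants on one side and the new ring with dinitrogen on the other. I take the levels in the same order. For the geometry's own level I write down a -106.9 kcal/mol reaction energy in electronic energy between the separate, relaxed molecules of the two sides at B3LYP-D3(BJ)/def2-SVP in the gas phase. For the changed basis set I write down a -105.9 kcal/mol reaction energy in electronic energy between the separate, relaxed molecules of the two sides at B3LYP-D3(BJ)/def2-TZVP//B3LYP-D3(BJ)/def2-SVP in the gas phase. For the changed functional I write down a -108.3 kcal/mol reaction energy in electronic energy between the separate, relaxed molecules of the two sides at PBE0-D3(BJ)/def2-SVP//B3LYP-D3(BJ)/def2-SVP in the gas phase.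

I go back to the barrier and set each single point against the geometry's own level. From B3LYP-D3(BJ)/def2-SVP to B3LYP-D3(BJ)/def2-TZVP//B3LYP-D3(BJ)/def2-SVP the barrier, counted from the separated molecules, rises by 4.5 kcal/mol; both barriers are in electronic energy in the gas phase. I take the remaining level in the same way. From B3LYP-D3(BJ)/def2-SVP to PBE0-D3(BJ)/def2-SVP//B3LYP-D3(BJ)/def2-SVP the barrier, counted from the separated molecules, falls by 2.8 kcal/mol; both barriers are in electronic energy in the gas phase.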